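`O=C[C@H:3]1[CH2:5][C:9](c2ccccc2)=[N:8]1`

Start with the bonds. C5-C3 breaks. C5-C9 rises to a double bond. N8-C3 rises to a double bond. C9-N8 drops to a single bond. Those are all the changes, and I write them out on the formyl member: `O=C[C@H:3]1[CH2:5][C:9](c2ccccc2)=[N:8]1>>O=C/[CH:3]=[N:8]/[C:9](c1ccccc1)=[CH2:5]`.

Now the skeleton. The reactant is a four-membered ring with one double bond in it. C3 is bonded to C5 and to N8. C5 is bonded to C9. C9 carries the double bond to N8 and also the phenyl ring. Cut C5-C3 and the ring becomes a chain, with C5 as a methylene end. I read the chain in order: C5, C9, N8, C3. The chloro product looks like this: `C=C(/N=C/Cl)c1ccccc1`. All four members share this skeleton.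

What differs? One place: the group on C3. C3 is an end of the bond that breaks, so the group sits directly on a reacting atom. The phenyl ring on C9 stays the same throughout. I draw the reactants. The formyl member is `O=C[C@H:3]1[CH2:5][C:9](c2ccccc2)=[N:8]1`, the chloro member `Cl[C@H:3]1[CH2:5][C:9](c2ccccc2)=[N:8]1`, the fluoro member `F[C@@H:3]1[CH2:5][C:9](c2ccccc2)=[N:8]1`, the bromo member `Br[C@@H:3]1[CH2:5][C:9](c2ccccc2)=[N:8]1`. That gives me two groups. In the chloro, fluoro and bromo members a halogen is bonded to C3. In the formyl member a carbon is bonded to C3, and that carbon carries the oxygen.

I have three questions now. How high is the climb for each member? What does going from ring to chain cost each one? How far has the breaking bond come at the saddle point?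

I take the climb to begin with, and I fix my terms: unless something else is named, an energy here is an electronic energy at ωB97M-V/def2-TZVP on geometries from B3LYP-D3(BJ)/def2-SVP in the gas phase, and a barrier is counted from the reactant at its lowest located minimum. In rising order of the barrier in electronic energy above the reactant at its lowest located minimum at ωB97M-V/def2-TZVP//B3LYP-D3(BJ)/def2-SVP in the gas phase: the fluoro member, 30.6 kcal/mol; the chloro member, 33.4 kcal/mol, and the bromo member, 34.4 kcal/mol, about the same; the formyl member, 35.9 kcal/mol. That leaves a range of 5.3 kcal/mol between the lowest and the highest value of the barrier in electronic energy above the reactant at its lowest located minimum at ωB97M-V/def2-TZVP//B3LYP-D3(BJ)/def2-SVP in the gas phase in the series.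

Next question: ring against chain, one member at a time. The calculation has a reaction energy of 0.8 kcal/mol in electronic energy between the separate, relaxed molecules of the two sides at ωB97M-V/def2-TZVP//B3LYP-D3(BJ)/def2-SVP in the gas phase for the formyl member. Next comes a reaction energy of 0.4 kcal/mol in electronic energy between the separate, relaxed molecules of the two sides at ωB97M-V/def2-TZVP//B3LYP-D3(BJ)/def2-SVP in the gas phase for the chloro member. I note a reaction energy of -2.3 kcal/mol in electronic energy between the separate, relaxed molecules of the two sides at ωB97M-V/def2-TZVP//B3LYP-D3(BJ)/def2-SVP in the gas phase for the fluoro member. I also note a reaction energy of 1.5 kcal/mol in electronic energy between the separate, relaxed molecules of the two sides at ωB97M-V/def2-TZVP//B3LYP-D3(BJ)/def2-SVP in the gas phase for the bromo member.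

Now the saddle point itself. I need a measure for how far a bond has changed: by bond order is meant the Wiberg bond order in the IAO basis, at B3LYP-D3(BJ)/def2-SVP. Where does the saddle point lie on the path? The transition state is central in all four members. I go to the breaking bond. C5-C3 stands at 45% of its change in bond order at the transition state of the formyl member, and C5-C3 stands at 47% of its change in bond order at the transition state of the chloro member. C5-C3 stands at 48% of its change in bond order at the transition state of the fluoro member, and C5-C3 stands at 47% of its change in bond order at the transition state of the bromo member.

One quantity remains, the distance across that same bond. The optimised structures have a C5-C3 distance of 2.11 Å at the transition state of the formyl member and a C5-C3 distance of 2.09 Å at the transition state of the chloro member. I add a C5-C3 distance of 2.08 Å at the transition state of the fluoro member and a C5-C3 distance of 2.09 Å at the transition state of the bromo member.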